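Which bonds have to be made and broken in `[CH:7]#[N+:1][NH-:2].C/[CH:8]=[CH:3]\CO>>C[C@H:8]1[CH:7]=[N:1][NH:2][C@H:3]1CO`, and how far apart do two kinds of calculation put its barrier?

Two bonds have to be made, C7-C8 and N2-C3, and no bond has to be broken outright. Two others give up one bond order each as drawn: C7-N1 drops to a double bond, and C8-C3 drops to a single bond. N1-N2 is drawn as a single bond on both sides of the arrow. As drawn, from left to right, this step is a 1,3-dipolar cycloaddition of a nitrile imine to an alkene.

Start with the left partner, `[CH:7]#[N+:1][NH-:2]`. Its chain of three heavy atoms runs C7, N1, N2. C7 carries one hydrogen and is joined to N1 by a triple bond. N1 carries the formal positive charge, and N2 carries the formal negative charge and one hydrogen.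

The other partner, `C/[CH:8]=[CH:3]\CO`, has its double bond between C8 and C3. C8 bears a methyl group and one hydrogen, C3 bears a hydroxymethyl group and one hydrogen, and the two groups are drawn on the same side of the double bond.

The two ends of the chain each take one end of the double bond: C7 goes to C8, and N2 goes to C3. At the saddle point the reacting atoms C7, N1, N2, C3 and C8 form a ring of five atoms.

The product, `C[C@H:8]1[CH:7]=[N:1][NH:2][C@H:3]1CO`, is a neutral five-membered ring that holds both new bonds. C7-N1 is its one double bond, N2 keeps its hydrogen, and C8 and C3 are drawn as stereocentres.

Gas phase, electronic energies, barriers from the complex of the two partners; the geometries come from B3LYP-D3(BJ)/def2-SVP. The two molecules first bind to a complex that lies 5.9 kcal/mol below them at B3LYP/def2-SVP; from the separated molecules the saddle point stands at 7.2 kcal/mol: the barriers here count from the complex, where the climb starts. One caution: in a basis of this size each partner borrows the other's basis functions once the two are close, which lowers the complex and the transition state by a few kcal/mol against the separated molecules (basis-set superposition). -2.3 kcal/mol: by so much this step's barrier moves from B3LYP/def2-SVP, 13.1 kcal/mol, to B3LYP-D3(BJ)/def2-SVP, 10.8 kcal/mol. Among the 285 steps of its class computed alike the median move is -2.2 kcal/mol; between -3.2 kcal/mol and -1.2 kcal/mol lie eight of ten: this step lies inside that span. In eight of ten or more of these steps the class's median, added to the barrier at B3LYP/def2-SVP, gave the barrier at B3LYP-D3(BJ)/def2-SVP to within 1.0 kcal/mol: on a next step of the class computed alike allow for that much. For this step too the sum came within the allowance: 10.9 kcal/mol, 0.1 kcal/mol from its barrier at B3LYP-D3(BJ)/def2-SVP; with nothing added the two barriers lie 2.3 kcal/mol apart; this step is itself among the 285 steps counted.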